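The question: what number is "the barrier" of this step, when one saddle point can be quoted as several numbers, all of them correct?

The step as drawn is `CC/[CH:1]=[CH:9]/[C:8](C)=[CH2:6].O=[N+]([O-])[C:3]#[C:2]C(F)(F)F>>CC[C@@H:1]1[CH:9]=[C:8](C)[CH2:6][C:3]([N+](=O)[O-])=[C:2]1C(F)(F)F`. In the first reactant C1 carries an ethyl group, C8 carries a methyl group and C6 is a methylene end. In the second reactant C3 carries the nitro group, C2 carries the trifluoromethyl group, and a triple bond joins C3 and C2. As drawn, from left to right, this step is a Diels-Alder reaction with an alkyne as the dienophile. C6-C3 forms and C1-C2 forms, which closes a ring of six atoms: C1, C9, C8, C6, C3 and C2. C8-C9 rises to a double bond, C6-C8 drops to a single bond and C9-C1 drops to a single bond, while C3-C2 is drawn double in the product.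

How high does the saddle point lie? How does that figure move from one kind of energy to the next? From which zero is it counted?

What follows is electronic energy at ωB97M-V/def2-TZVP on geometries from B3LYP-D3(BJ)/def2-SVP in the gas phase, with each barrier counted from the separated molecules, wherever nothing else is named. The step has a barrier that comes to 7.6 kcal/mol in electronic energy above the separated molecules at ωB97M-V/def2-TZVP//B3LYP-D3(BJ)/def2-SVP in the gas phase.

What does the zero-point energy do to this figure? The step shows a barrier that comes to 8.3 kcal/mol in electronic energy with zero-point energy above the separated molecules at ωB97M-V/def2-TZVP//B3LYP-D3(BJ)/def2-SVP in the gas phase. At B3LYP-D3(BJ)/def2-SVP in the gas phase, electronic energy with zero-point energy in place of electronic energy moves the barrier, counted from the separated molecules, by 0.7 kcal/mol: the two values count as about the same.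

The enthalpy of activation is the enthalpy of the transition state minus that of the reactants, with the zero-point and thermal terms included beside the electronic energy. The calculation finds a barrier that comes to 8.2 kcal/mol in enthalpy above the separated molecules at ωB97M-V/def2-TZVP//B3LYP-D3(BJ)/def2-SVP in the gas phase. At B3LYP-D3(BJ)/def2-SVP in the gas phase, enthalpy in place of electronic energy moves the barrier, counted from the separated molecules, by 0.6 kcal/mol: the two values count as about the same.

Free energy is the next kind. The step now shows a barrier that comes to 21.1 kcal/mol in free energy (harmonic, 1 atm) above the separated molecules at ωB97M-V/def2-TZVP//B3LYP-D3(BJ)/def2-SVP in the gas phase. At B3LYP-D3(BJ)/def2-SVP in the gas phase, free energy (harmonic, 1 atm) in place of electronic energy raises the barrier, counted from the separated molecules, by 13.5 kcal/mol. With its own treatment of the low modes, the step has a barrier that comes to 22.2 kcal/mol in free energy (low modes after Grimme, 1 atm) above the separated molecules at ωB97M-V/def2-TZVP//B3LYP-D3(BJ)/def2-SVP in the gas phase.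

What does the standard state do? The harmonic treatment gives a barrier that comes to 19.2 kcal/mol in free energy (harmonic, 1 M) above the separated molecules at ωB97M-V/def2-TZVP//B3LYP-D3(BJ)/def2-SVP in the gas phase. The treatment of the low modes gives a barrier that comes to 20.4 kcal/mol in free energy (low modes after Grimme, 1 M) above the separated molecules at ωB97M-V/def2-TZVP//B3LYP-D3(BJ)/def2-SVP in the gas phase.

So far each barrier has started from the separated molecules. From where else can the count begin? The two partners form a complex, the minimum at the reactant end of the path. Counted from there, the step has a barrier that comes to 12.1 kcal/mol in electronic energy above the complex of the two partners at ωB97M-V/def2-TZVP//B3LYP-D3(BJ)/def2-SVP in the gas phase. Beside it stands a barrier that comes to 13.4 kcal/mol in free energy (low modes after Grimme, 1 M) above the complex of the two partners at ωB97M-V/def2-TZVP//B3LYP-D3(BJ)/def2-SVP in the gas phase.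

How far apart do the two zeros lie? Counted from the complex of the two partners the barrier in electronic energy at B3LYP-D3(BJ)/def2-SVP in the gas phase is 6.5 kcal/mol higher than counted from the separated molecules. The depth of the complex is no sharp number here: in a double-zeta basis close partners borrow each other's basis functions, and that lowers both the complex and the transition state by a few kcal/mol against the separated molecules.

Where does the step lead? It ends at the ring of six atoms drawn on the right. The path shows a reaction energy that comes to -79.6 kcal/mol in electronic energy between the minima at the two ends of the path at B3LYP-D3(BJ)/def2-SVP in the gas phase. The step has a reaction energy that comes to -81.2 kcal/mol in electronic energy between the minima at the two ends of the path at ωB97M-V/def2-TZVP//B3LYP-D3(BJ)/def2-SVP in the gas phase.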